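`CC(C)(C)[N+:6]([B-:8](Cl)(Cl)[CH2:7][CH:9]=[CH2:4])=[CH2:2]>>CC(C)(C)[N:6]([B:8](Cl)Cl)[CH2:2][CH2:4][CH:9]=[CH2:7]`

`C[N+:6]([B-:8](Cl)(Cl)[CH2:7][CH:9]=[CH2:4])=[CH2:2]>>C[N:6]([B:8](Cl)Cl)[CH2:2][CH2:4][CH:9]=[CH2:7]`

The two reactions shown share their class: either one, taken from left to right as drawn, is a transfer of the allyl group from boron to the imine carbon within the adduct of an allylborane with an imine, over a ring of six, giving an aminoborane.

The tert-butyl member and the methyl member share every labelled atom and every bond change, and one account serves for both. On the left-hand side stands one molecule. Its N6 carries a formal positive charge, a double bond to the methylene carbon C2 and a single bond to B8. B8 carries a formal negative charge, two chlorine atoms and an allyl group, bonded through C7. In that allyl group C7 is joined to C9, and C9 is joined by a double bond to the terminal carbon C4. The right-hand side is again one molecule, with no formal charge on N6 or B8, and N6 bears a chain of four carbons running C2, C4, C9, C7. The right-hand side has the new bond C4-C2, and C7-B8 is lost. N6-C2 drops to a single bond, C4-C9 drops to a single bond, and C9-C7 rises to a double bond. The one group changed between the members stands on N6: a tert-butyl group in the tert-butyl member, a methyl group in the methyl member. On each side it is bonded directly to N6, an atom whose bond to C2 changes, and it stands next to C2 and B8 with N6 between them.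

What is compared throughout is the electronic reaction energy in the gas phase; which member has the lower, that is the more negative, reaction energy is said only for differences above 1.0 kcal/mol; structures are not part of the comparison: reactants and products are those optimised at B3LYP-D3(BJ)/def2-SVP for both levels; a reaction energy is, for both members, the difference between the reactant and the product, each at its lowest located minimum, left-hand side subtracted from right-hand side. The tert-butyl member has a reaction energy of -20.2 kcal/mol at B3LYP/def2-SVP, the methyl member one of -23.4 kcal/mol: a difference of 3.2 kcal/mol, and the methyl member lies lower. For the reaction energy at B3LYP-D3(BJ)/def2-SVP the calculation returns -19.5 kcal/mol for the tert-butyl member and -22.3 kcal/mol for the methyl member; the methyl member's reaction energy is the lower of the two, by 2.8 kcal/mol. The methyl member's reaction energy less the tert-butyl member's equals the energy of an exchange on paper, in which the methyl member's reaction runs forwards and the tert-butyl member's backwards. Putting B3LYP-D3(BJ)/def2-SVP in place of B3LYP/def2-SVP shifts the tert-butyl member's reaction energy by +0.7 kcal/mol and the methyl member's by +1.1 kcal/mol: the difference goes from -3.2 kcal/mol to -2.8 kcal/mol, a change of 0.4 kcal/mol. In this class, where 182 pairs of 134 reactions are counted, a reaction energy shifts by 0.6 kcal/mol in the median, a difference by 0.6 kcal/mol (sizes only); eight in ten differences change by 1.5 kcal/mol at most; of 123 pairs with a lower member at B3LYP/def2-SVP, that member is still the lower at B3LYP-D3(BJ)/def2-SVP in 85, the other one in 3, and the call is too close in 35; this pair was itself counted for the class. On a further pair from this class, the difference at B3LYP/def2-SVP is kept as the estimate at B3LYP-D3(BJ)/def2-SVP, with 1.5 kcal/mol either way covering eight cases out of ten; in 85 of the 123 ranked pairs the lower member stays the same; for a single reaction energy the median shift, 0.6 kcal/mol, is not above the 0.6 kcal/mol by which a difference changes; the counts compare one setting with the other and give no verdict on either level. In this pair the difference changes by 0.4 kcal/mol, within the rule's 1.5 kcal/mol; the ranking is the same both times: the methyl member lies lower at B3LYP/def2-SVP and at B3LYP-D3(BJ)/def2-SVP.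

How often such an estimate holds was counted on some computed cases of the class; for further cases it may hold less often.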